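I start with the drawing, the way I do with any coupling that lands on my desk: `N#CC[N:6]=[N+:1]=[N-:2].C[C:7]#[C:4]c1ccccc1F>>C[c:7]1[n:6](CC#N)[n:1][n:2][c:4]1-c1ccccc1F`. On the azide side, N6 carries a methylene group, and that methylene carries the cyano group. N1 stands in the middle of the azide chain, and N2 is its bare end, with nothing else attached. On the alkyne side, C7 carries a methyl group, and C4 carries a benzene ring with a fluorine on the ring carbon next to the point of attachment.

As drawn, from left to right, this step is a 1,3-dipolar cycloaddition of an azide to an alkyne.

Two bonds form, N6-C7 and N2-C4. The drawing pairs N6 with C7 and N2 with C4, so the methyl group sits beside the nitrogen with the cyano-bearing arm, and the fluorinated ring sits on the carbon bonded to N2. The drawn product holds a five-membered ring of three nitrogens in a row and two carbons. C7-C4, a triple bond as drawn, ends up as a ring bond.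

To plan around this step, I want three answers from the calculation: how high the climb is, where the transition state lies, and how N6-C7 and N2-C4 go relative to each other. A word on the numbers comes ahead of those answers. By bond order is meant the Wiberg bond order in the IAO basis. Here the level is B3LYP-D3(BJ)/def2-SVP in the gas phase, energies are told in electronic energy and a barrier is measured from the complex of the two partners, save where something else is named.

Take the atom pairs N6 with C7 and N2 with C4: 3% of the way along the stretch of the path in which the bonds change, the electronic energy at B3LYP-D3(BJ)/def2-SVP in the gas phase lies 16.4 kcal/mol above the complex of the two partners; N6-C7 measures 2.45 Å (bond order 0.08), N2-C4 measures 2.53 Å (0.07).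

How high does the energy go on the way to the new bonds N6-C7 and N2-C4? The calculation finds a barrier that comes to 22.3 kcal/mol in electronic energy above the complex of the two partners at B3LYP-D3(BJ)/def2-SVP in the gas phase. Right beside it stands a barrier that comes to 25.6 kcal/mol in electronic energy above the complex of the two partners at ωB97M-V/def2-TZVP//B3LYP-D3(BJ)/def2-SVP in the gas phase.

Where along the stretch does the transition state lie? 29% of the stretch of the path in which the bonds change lies before the transition state.

How far have the two forming bonds come at that point? The two forming bonds have made 22% of their change in bond order at the transition state, on average: by that measure (under 40% early, over 60% late) it is early; where it lies on the way, in per cent of the stretch, is another measure.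

Which of the two stands further on there? N6-C7 and N2-C4 are about equally far along at the transition state.

Do N6-C7 and N2-C4 change together along the path, or one after the other? Along the path N6-C7 and N2-C4 change together. N6-C7 has made half of its change by 54% of the stretch of the path in which the bonds change, and N2-C4 has made half of its change by 55% of that stretch. The path has a single stage.

Back to the same two atom pairs, N6 with C7 and N2 with C4: 97% of the way along the stretch of the path in which the bonds change, the electronic energy at B3LYP-D3(BJ)/def2-SVP in the gas phase lies 45.1 kcal/mol below the complex of the two partners; N6-C7 measures 1.44 Å (bond order 1.15), N2-C4 measures 1.43 Å (1.21).

From the point at 97% of that stretch the energy has 18.6 kcal/mol yet to fall to the minimum at the product end of the path. For the step as a whole, the computed result is a reaction energy of -63.7 kcal/mol in electronic energy between the minima at the two ends of the path at B3LYP-D3(BJ)/def2-SVP in the gas phase.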